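The bonds that have to be made and broken carry the labels of the reaction as drawn, `O=[C:6]1[CH2:8][C@H:4](c2ccoc2)[O:3]1>>O=[C:6]=[CH2:8].c1cc([CH:4]=[O:3])co1`. The step drawn here, read from left to right, is a [2+2] cycloreversion of a beta-lactone to a ketene and a carbonyl compound. Two bonds are lost: C8-C4 breaks and O3-C6 breaks. The two double bonds new on the product side are C8-C6 and C4-O3, each between atoms already bonded in the reactant. The reactant, `O=[C:6]1[CH2:8][C@H:4](c2ccoc2)[O:3]1`, is a cyclic ester with a four-membered ring of three carbons and one oxygen. In that ring, C6 is the carbonyl carbon, bonded to C8 and O3, and C4 is bonded to C8 and O3. C8 is a methylene carbon. C6 carries the exocyclic carbonyl oxygen, which has no label. C4 carries one hydrogen and a furan ring, attached through a furan carbon that is not bonded to the furan oxygen, and it is the one stereocentre drawn. One product, `[CH2:8]=[C:6]=O`, is the parent ketene, in which C8-C6 rises to a double bond. The other, `[O:3]=[CH:4]c1ccoc1`, is an aldehyde in which C4-O3 rises to a double bond, and C4 is no longer a stereocentre. The comparison is of electronic energies in the gas phase; the geometries come from B3LYP-D3(BJ)/def2-SVP and stay the same at both levels; each reaction energy is taken between the separate, relaxed molecules of the two sides. At M06-2X/def2-TZVP this step's reaction energy is 26.6 kcal/mol; at ωB97M-V/def2-TZVP it is 28.0 kcal/mol: the reaction energy shifts by +1.4 kcal/mol. Among the 167 steps counted for this class, shifts run from +1.0 kcal/mol to +2.1 kcal/mol in eight cases of ten, with a median of +1.6 kcal/mol; among those counted, this step lies inside that span. Given a further step of the class, the reaction energy at ωB97M-V/def2-TZVP is estimated as the one at M06-2X/def2-TZVP plus 1.6 kcal/mol, give or take 0.6 kcal/mol, as far as that span reaches from the median; such a margin covers the move from one level to the other and says nothing of the error left at the second. This step by the rule: 26.6 kcal/mol plus 1.6 kcal/mol comes to 28.2 kcal/mol; the calculation at ωB97M-V/def2-TZVP has 28.0 kcal/mol; the difference, 0.2 kcal/mol, is inside the margin.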